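`CC(=O)OC[C:5]1=[CH:7][C@H:8](C)[S:3](=O)(=O)[CH2:1]1`

The two bonds at issue are C8-S3 and C1-S3, in the reaction as drawn: `CC(=O)OC[C:5]1=[CH:7][C@H:8](C)[S:3](=O)(=O)[CH2:1]1>>CC(=O)OC[C:5](/[CH:7]=[CH:8]/C)=[CH2:1].O=[S:3]=O`. The step drawn here, read from left to right, is a cheletropic loss of sulfur dioxide from a 3-sulfolene to a diene. On the left stands one molecule, a five-membered ring of one sulfur atom and four carbon atoms. S3 carries two doubly bonded oxygen atoms and is joined to C1 and C8. C1 is a methylene carbon with two hydrogens. C8 is a stereocentre, bearing one hydrogen and a methyl group. C7, with one hydrogen, is joined by the ring's double bond to C5. C5 carries the side chain, a methylene group bound through oxygen to an acetyl group. On the right stand two molecules. One is the open-chain diene `[CH2:1]=[C:5](/[CH:7]=[CH:8]/C)COC(C)=O`; the other is sulfur dioxide, `O=[S:3]=O`, in which S3 is bound to oxygen alone. Both C8-S3 and C1-S3 break, and no new bond joins atoms that were apart in the reactant. C5-C1 rises to a double bond, and C8-C7 rises to a double bond, drawn trans. C7-C5 drops to a single bond. C1 ends as a terminal methylene, and the stereocentre at C8 is gone. One set of geometries, optimised at B3LYP-D3(BJ)/def2-SVP, serves both levels; each reaction energy is taken between the separate, relaxed molecules of the two sides; the energies are electronic, in the gas phase. For this step the calculation gives a reaction energy of 8.8 kcal/mol at B3LYP-D3(BJ)/def2-SVP and of 17.7 kcal/mol at ωB97M-V/def2-TZVP; that is a shift of +8.9 kcal/mol. In this class, with 493 steps counted, the median shift is +8.8 kcal/mol, with eight of ten between +7.6 kcal/mol and +10.1 kcal/mol; among those counted, this step lies inside that span. As to a further step of the class, add 8.8 kcal/mol to its reaction energy at B3LYP-D3(BJ)/def2-SVP to estimate the one at ωB97M-V/def2-TZVP; 1.3 kcal/mol is the margin, that span's farthest reach from its median; such a margin covers the move from one level to the other and says nothing of the error left at the second. On this step: 8.8 kcal/mol plus 8.8 kcal/mol gives 17.6 kcal/mol; the value computed at ωB97M-V/def2-TZVP is 17.7 kcal/mol; the difference, 0.1 kcal/mol, is inside the margin.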